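The cyclopropyl member: `CC(C)(C1CC1)[C:7]#[CH:8].C[S:9][OH:4]>>CC(C)(C1CC1)[C:7](=[CH2:8])[S@:9](C)=[O:4]`. The 3-chlorophenyl member: `CC(C)(c1cccc(Cl)c1)[C:7]#[CH:8].C[S:9][OH:4]>>CC(C)(c1cccc(Cl)c1)[C:7](=[CH2:8])[S@@:9](C)=[O:4]`. Read from left to right, both reactions drawn here are of one class: each is a syn addition of a sulfenic acid to an alkyne over five centres, giving the vinyl sulfoxide.

Same in both members: the partner is the sulfenic acid, with a methyl group on S9, S9 singly bonded to O4, and H4 on O4. The other molecule is a terminal alkyne in both, with C8 as the end carbon that carries a hydrogen and C7 as the inner alkyne carbon. The bond changes are also shared: C8-H4 forms, C7-S9 forms and O4-H4 breaks. So H4 passes from oxygen to the end carbon, while sulfur ends up on the inner carbon. C8-C7 is drawn triple on the left and double on the right. O4 stays on S9 and is drawn doubly bonded to it on the right.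

Now the one change. C7 carries a quaternary carbon with two methyl groups in both members, and the varied group hangs on that carbon. That carbon is bonded directly to C7, so the varied group stands one carbon away from a reacting atom. The cyclopropyl member has a three-membered carbon ring there. The 3-chlorophenyl member has a benzene ring there, with chlorine meta to the point of attachment.

Each product is a vinyl sulfoxide: C7 holds S9 and the quaternary carbon, C8 is a methylene end, and S9 carries the methyl group and O4.

Gaps of 1.0 kcal/mol or less are left uncalled; electronic energy and the gas phase apply to every barrier here; both levels use one set of geometries, optimised at B3LYP-D3(BJ)/def2-SVP; for either member a barrier is the height above the separated molecules. At B3LYP-D3(BJ)/def2-SVP one finds a barrier of 7.4 kcal/mol for the cyclopropyl member and of 3.2 kcal/mol for the 3-chlorophenyl member: the two lie 4.2 kcal/mol apart, and the 3-chlorophenyl member has the lower barrier. The cyclopropyl member comes to a barrier of 9.8 kcal/mol at B3LYP-D3(BJ)/def2-TZVP, the 3-chlorophenyl member to one of 5.6 kcal/mol: the two lie 4.2 kcal/mol apart, and the 3-chlorophenyl member has the lower barrier. The cyclopropyl member's barrier moves by +2.4 kcal/mol from B3LYP-D3(BJ)/def2-SVP to B3LYP-D3(BJ)/def2-TZVP, the 3-chlorophenyl member's by +2.4 kcal/mol: taken as the 3-chlorophenyl member's barrier less the cyclopropyl member's, the gap is -4.2 kcal/mol before the change and after, the same to the tenth. Taking the counted pairs of the class together, 212 pairs of 169 reactions, the median size of a barrier's move is 1.8 kcal/mol, that of a gap's move 0.3 kcal/mol; 0.6 kcal/mol or less is the move of eight gaps in ten; where the gap is called at B3LYP-D3(BJ)/def2-SVP, in 99 pairs, the order holds at B3LYP-D3(BJ)/def2-TZVP in 86, turns in none and is too close to call in 13; this pair is one of those counted. With a further pair of the class in view, take the gap at B3LYP-D3(BJ)/def2-SVP as the estimate of the gap at B3LYP-D3(BJ)/def2-TZVP, usually to within 0.6 kcal/mol; a single barrier is another matter: its median move, 1.8 kcal/mol, is at least twice the gap's, 0.3 kcal/mol; what is counted is what the change of level does to a pair's gap, not the error of either level. For this pair the gap's move is 0.0 kcal/mol: within the 0.6 kcal/mol that covers eight cases of ten; the pair's order holds: the 3-chlorophenyl member has the lower barrier at B3LYP-D3(BJ)/def2-SVP and at B3LYP-D3(BJ)/def2-TZVP.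

How often such an estimate holds was counted on some computed cases of the class; for further cases it may hold less often.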